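Which groups sit on the reacting atoms of `O=[C:6]=[CH:1]/[CH:7]=[CH:9]\[CH:3]=[CH:2]\Cl>>O=[C:6]1[CH:1]=[CH:7][CH:9]=[CH:3][C@@H:2]1Cl`?

As drawn, from left to right, this step is a six-electron ring closure of a dienylketene to a cyclohexa-2,4-dienone.

In the open-chain reactant, C6 is the central carbon of the ketene group: it holds the oxygen by a double bond and is doubly bonded to C1, which bears one hydrogen. C2 stands at the other end of the chain, doubly bonded to C3, and bears one hydrogen and the chlorine atom.

Which bonds change? C6-C2 forms and joins the two chain ends. C6-C1, C7-C9 and C3-C2 each drop to a single bond. C1-C7 and C9-C3 each rise to a double bond.

What does the product hold at the new bond? C6 is a ring carbonyl carbon between C1 and C2. C2 is a stereocentre next to that carbonyl group.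

A solvent model enters by single points alone, on the geometries optimised in the gas phase; the barriers told here are electronic energies, all at B3LYP-D3(BJ)/def2-SVP; each barrier stands above the minimum at the reactant end of the path.

This step's barrier stands at 7.5 kcal/mol in the gas phase and at 7.2 kcal/mol in a conductor-like polarizable continuum model of toluene, a shift of -0.3 kcal/mol with the change of medium.

Taking the 67 counted steps of the class together, the same change of medium shifts the barrier by -0.2 kcal/mol in the median, and by -0.3 kcal/mol to -0.1 kcal/mol in eight of ten; this step belongs to those counted and lies at the lower edge of that span.

Where a further step of this class comes in, take 0.2 kcal/mol off its barrier in the gas phase to estimate the one in the conductor-like model of toluene; the margin that goes with the estimate is 0.1 kcal/mol (so far does the span reach from its median); the margin speaks of the shift alone and leaves open whether the continuum model is right.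

This step's barrier by the rule is 7.5 kcal/mol less 0.2 kcal/mol, which is 7.3 kcal/mol, beside 7.2 kcal/mol computed in the conductor-like model of toluene; the two lie 0.1 kcal/mol apart, inside the margin; had nothing been taken off, 0.3 kcal/mol would lie between the two.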